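On seeing `Clc1ccccc1[C:9]#[N+:7][O-:3].CC(=O)[C:2]#[CH:5]>>CC(=O)[c:2]1[o:3][n:7][c:9](-c2ccccc2Cl)[cH:5]1`, the opening thought goes to the ring that must close, C9 onto C5 and O3 onto C2. The step drawn here, read from left to right, is a 1,3-dipolar cycloaddition of a nitrile oxide to an alkyne. Partner A is `[O-:3][N+:7]#[C:9]c1ccccc1Cl`, which bears O3, N7 and C9, and partner B is `[CH:5]#[C:2]C(C)=O`, which bears C2 and C5. As drawn, C9 carries the chlorophenyl ring and is triply bonded to N7, and N7 carries O3 with its formal negative charge. C2 and C5 are joined by a triple bond; C2 bears the acetyl group and C5 its single hydrogen. The five-membered ring of the product holds O3, N7, C9, C5 and C2, with the acetyl group on C2 next to O3.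

The forecaster reasoned that the acetyl group would pull electron density out of the triple bond. It reasoned that this would put the largest coefficient of the empty orbital on C5, and, mistakenly, that the filled orbital of the dipole would have its largest coefficient on C9, whereas in a nitrile oxide that lies on the oxygen. The forecaster concluded that the main interaction would run between C9 and C5. Oxygen, in fact the more nucleophilic end of the dipole, was wrongly expected to be the less nucleophilic one, and C2 was expected to be shielded by the acetyl group. The forecaster therefore expected the C9-C5 distance to be the shorter of the two forming distances at the transition state. The alkyne with its acetyl group should pair well with the dipole. The forecaster reasoned that the product would gain stabilization in its ring, and that its formation would release much energy. The forecaster concluded that the transition state would be early, with both forming bonds still long and the alkyne only slightly bent. The forecaster assumed that the complex of the two partners would add a little stabilization on the reactant side, and it reasoned that the pairing of the activated alkyne with the dipole would set the height of the barrier.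

The calculation can now be taken one item at a time. In it, the path runs in one stage, and the saddle point has a single imaginary frequency of 423i cm-1. The optimised structure has a C9-C5 distance of 2.14 Å at the transition state. The forecast of 2.17 Å for C9-C5 is 0.03 Å longer than the calculated value and counts as a hit. For the carbon-oxygen contact, the saddle point has an O3-C2 distance of 2.44 Å. The forecast of 2.52 Å for O3-C2 is 0.08 Å longer than the calculated value and counts as a hit. In the finished ring the two distances stand at a C9-C5 distance of 1.43 Å at the product end of the path and an O3-C2 distance of 1.35 Å.

Next comes the question of how far the bonds have come. Here, by bond order is meant the Wiberg bond order in the IAO basis, by charge the IAO charge, at B3LYP-D3(BJ)/def2-SVP. The new bonds appear as C9-C5 with a bond order of 0.30 at the transition state and O3-C2 with a bond order of 0.16. The bonds present from the start appear as N7-O3 with a bond order of 1.45, C9-N7 with a bond order of 2.06 and C5-C2 with a bond order of 2.56. C9-C5 has made 24% of its change in bond order, and O3-C2 has made 14% of its change in bond order. On average the two forming bonds stand at 19% of their change in bond order. The blind forecast that the transition state would be early holds: the transition state is early.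

The motion across the saddle point adds to this account. C9-C5 makes up 76% of the stretching of the two forming bonds in the imaginary mode, and O3-C2 makes up 24% of the stretching of the two forming bonds in the imaginary mode. Along the path O3-C2 lags behind C9-C5, with a synchronicity of 0.74 at the transition state. On the oxygen end, the path runs from a charge of -0.37 e on O3 at the reactant end of the path to a charge of -0.29 e on O3 at the transition state. At the terminal alkyne carbon it runs from a charge of -0.16 e on C5 at the reactant end of the path to a charge of -0.21 e on C5 at the transition state. The orbital energies of the separate partners are a further item. The gap from the HOMO of partner A to the LUMO of partner B at B3LYP-D3(BJ)/def2-SVP, 4.8 eV, is smaller than the gap from the HOMO of partner B to the LUMO of partner A at B3LYP-D3(BJ)/def2-SVP, 5.7 eV.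

Energies come in now. Unless something else is named, barriers are counted from the complex of the two partners and given in electronic energy, in the gas phase, at ωB97M-V/def2-TZVP//B3LYP-D3(BJ)/def2-SVP. Between the ends of the path the calculation has a reaction energy that comes to -77.7 kcal/mol in electronic energy between the minima at the two ends of the path at ωB97M-V/def2-TZVP//B3LYP-D3(BJ)/def2-SVP in the gas phase. The energy of the transition state can be split into what each partner pays to change shape and what the two get back from each other. The electronic distortion energy of partner B at B3LYP-D3(BJ)/def2-SVP in the gas phase, 5.3 kcal/mol, is smaller than that of partner A, 15.7 kcal/mol. The 15.7 kcal/mol of electronic energy to distort partner A, the 5.3 kcal/mol of electronic energy to distort partner B and the electronic interaction energy of -13.5 kcal/mol between them add up to the barrier of 7.5 kcal/mol in electronic energy above the separated molecules at B3LYP-D3(BJ)/def2-SVP in the gas phase. For the step itself, the height to clear is a barrier of 19.4 kcal/mol in electronic energy above the complex of the two partners at ωB97M-V/def2-TZVP//B3LYP-D3(BJ)/def2-SVP in the gas phase. The blind forecast of 11.5 kcal/mol for the barrier in electronic energy above the complex of the two partners at ωB97M-V/def2-TZVP//B3LYP-D3(BJ)/def2-SVP in the gas phase lies 7.9 kcal/mol under the calculated value.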